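Student: How close can someone get to the transition state of this dihydrogen loss when all they have is the drawn structures?

Let us begin with what the forecaster could see. It had the reaction `N=C1OC[CH2:9][O:7]1>>[H][H].[H]/N=C1\OC[C-:9]=[O+:7]1`, the bonds that change, the method and the medium. It had no energy, no distance and no frequency from the calculation.

The drawing itself says a good deal. The reactant `N=C1OC[CH2:9][O:7]1` is a five-membered ring with two ring oxygens and an imine nitrogen outside the ring. C9 is a ring methylene carbon bonded to O7. C9-H9a breaks and C9-H9b breaks, while H9a-H9b forms, so both hydrogens leave one carbon and depart as `[H][H]`. What remains is `[H]/N=C1\OC[C-:9]=[O+:7]1`, with a formal negative charge on C9 and a formal positive charge on O7. The reacting atoms C9, H9a and H9b make a ring of three.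

Now the forecaster's reasoning. The forecaster reasoned that two carbon-hydrogen bonds are paid for while only one new bond between the hydrogens comes back. It expected a divalent carbon to be left at C9, and it expected a lone pair of O7 to feed the empty orbital there. The forecaster argued that this help would ease the step, so that the barrier should lie somewhat under that of a plain hydrocarbon. On the geometry, the forecaster pictured one hydrogen staying near the carbon while the other would have moved away. It expected C9-H9b to be stretched beyond a normal distance yet still interacting, and it expected H9a-H9b to be only a little above its length in free dihydrogen. The forecaster thought the saddle point would look like dihydrogen weakly held by the nascent carbene.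

Then the calculation. In the reactant both bonds start alike, with C9-H9a measuring 1.10 Å at the reactant end of the path and C9-H9b measuring 1.10 Å. At the saddle point the calculation gives 0.93 Å for H9a-H9b and 1.82 Å for C9-H9a and 1.29 Å for C9-H9b at the transition state, and the vibration that carries the molecule across has a single imaginary frequency of 897i cm-1. For the course of the reaction, the path runs in one stage.

To ask how far each bond has come we need a yardstick: by bond order is meant the Wiberg bond order in the IAO basis, by charge the IAO charge, at B3LYP-D3(BJ)/def2-SVP. On that yardstick the bond order of C9-H9a at the transition state, 0.46, is smaller than that of C9-H9b, 0.52. The calculation also finds a bond order of 0.43 for H9a-H9b at the transition state, and the three forming and breaking bonds have made 47% of their change in bond order on average. The neighbouring oxygen takes part too, as the calculation gives a bond order of 1.20 for O7-C9.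

Only now do we need energies, and a convention for them: what follows is electronic energy at ωB97M-V/def2-TZVP on geometries from B3LYP-D3(BJ)/def2-SVP in the gas phase wherever nothing else is named, with each barrier counted from the minimum at the reactant end of the path. The climb comes out as a 92.1 kcal/mol barrier in electronic energy above the minimum at the reactant end of the path at ωB97M-V/def2-TZVP//B3LYP-D3(BJ)/def2-SVP in the gas phase. The calculation places beside it a reaction energy of 75.2 kcal/mol in electronic energy between the minima at the two ends of the path at ωB97M-V/def2-TZVP//B3LYP-D3(BJ)/def2-SVP in the gas phase.

That leaves the guesses, one at a time. On the height of the climb, the blind forecast of 86.0 kcal/mol for the barrier in electronic energy above the minimum at the reactant end of the path at ωB97M-V/def2-TZVP//B3LYP-D3(BJ)/def2-SVP in the gas phase came out 6.1 kcal/mol too low. On the new bond between the hydrogens, the blind forecast of 0.98 Å for H9a-H9b at the transition state came out 0.05 Å too long, which counts as a hit. On the hydrogen that stays near C9, the forecast of 1.55 Å for C9-H9b came out 0.26 Å too long. On the position of the saddle point along the path, the blind forecast that the transition state would be late does not hold: this is a central transition state.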